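Student: In this step between an azide and an unsaturated aldehyde, which bonds change, and what sits at the reacting atoms?

Tutor: Start from the groups drawn at the reacting atoms in `N#CC[N:8]=[N+:9]=[N-:3].O=C[CH:6]=[CH2:2]>>N#CC[N:8]1[N:9]=[N:3][C@@H:6](C=O)[CH2:2]1`. As drawn, from left to right, this step is a 1,3-dipolar cycloaddition of an azide to an alkene. The azide `N#CC[N:8]=[N+:9]=[N-:3]` is a chain of three nitrogens: N8 carries a cyanomethyl group, N9 in the middle bears the formal positive charge, and N3 at the end bears the formal negative charge. The partner `[CH2:2]=[CH:6]C=O` is propenal. Its carbon C6 holds one hydrogen and the formyl group, and its carbon C2 is a methylene end with two hydrogens. Two bonds form between the molecules: N8-C2 forms between the substituted nitrogen and the methylene end, and N3-C6 forms between the terminal nitrogen and the carbon bearing the formyl group. C2-C6 drops to a single bond, and N8-N9 drops to a single bond. The product `N#CC[N:8]1[CH2:2][C@H:6](C=O)[N:3]=[N:9]1` is a five-membered triazoline, drawn with N9-N3 as its double bond and free of formal charges, and C6 in it is a stereocentre with the configuration as drawn. One level serves throughout, B3LYP-D3(BJ)/def2-SVP, and the energies are electronic; every barrier is taken from the separated molecules; every structure stays as optimised in the gas phase; a solvent model changes the energy alone. From a conductor-like polarizable continuum model of acetonitrile to the SMD (solvation model based on density) continuum model of acetonitrile this step's barrier goes from 11.6 kcal/mol to 10.1 kcal/mol, a shift of -1.5 kcal/mol with the change of model. In the class as counted, 647 steps, the median of the shifts is -1.4 kcal/mol, and -1.7 kcal/mol to -1.0 kcal/mol is the span of eight in ten; this step is one of the counted; it lies within that span. Should a further step of the class come up, the class's rule gives that step's barrier in the SMD model of acetonitrile as the one in the conductor-like model of acetonitrile less 1.4 kcal/mol, the margin being 0.4 kcal/mol (so far does the span reach from its median); no error of a continuum model is in that margin, only the spread of the shift. For the step at hand, 11.6 kcal/mol less 1.4 kcal/mol gives 10.2 kcal/mol; the calculation in the SMD model of acetonitrile gives 10.1 kcal/mol, so that 0.1 kcal/mol lies between the two, inside the margin; without the 1.4 kcal/mol of the rule the gap is 1.5 kcal/mol.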